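`CN(C[CH2:6][NH2:2])[C:1](O)=[O:8]`

Student: When a paper quotes a barrier for this double hydrogen shift, how far does the number depend on the level that was used?

Tutor: Begin with the ring of atoms in which the bonds change. At the saddle point the reacting atoms form a ring of six: C1, H6, C6, N2, H2 and O8. The starting molecule is `CN(C[CH2:6][NH2:2])[C:1](O)=[O:8]`. It carries an amino group on C6 and, at the other end of the chain, a carboxyl group whose carbonyl is C1-O8. Two hydrogens cross from one end to the other. C6-H6 breaks and C1-H6 forms, which puts a hydrogen on the carboxyl carbon. N2-H2 breaks and O8-H2 forms, which turns the carbonyl oxygen into a hydroxyl group. In the drawn structures C6-N2 rises to a double bond and C1-O8 drops to a single bond. What comes out is `[H]/[N:2]=[CH:6]/CN(C)[CH:1](O)[OH:8]`, an imine at one end and a carbon bearing two hydroxyl groups at the other.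

Now your question can be put more sharply. How high is the barrier at the level where the geometries were found? What do the other levels give on those same geometries, and which way does each one move the number?

A convention comes before any energy: the level is B3LYP-D3(BJ)/def2-SVP in the gas phase and the energies are given in electronic energy, unless something else is named; a barrier is counted from the minimum at the reactant end of the path. The calculation gives a 64.1 kcal/mol barrier in electronic energy above the minimum at the reactant end of the path at B3LYP-D3(BJ)/def2-SVP in the gas phase. For the step as a whole it gives a reaction energy of 24.3 kcal/mol in electronic energy between the minima at the two ends of the path at B3LYP-D3(BJ)/def2-SVP in the gas phase.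

Take next the same functional and basis set with the dispersion term left off, as a single point. The calculation then gives a 64.9 kcal/mol barrier in electronic energy above the minimum at the reactant end of the path at B3LYP/def2-SVP//B3LYP-D3(BJ)/def2-SVP in the gas phase. Against the geometries' own level, going from B3LYP-D3(BJ)/def2-SVP to B3LYP/def2-SVP//B3LYP-D3(BJ)/def2-SVP, in electronic energy in the gas phase, moves the barrier, counted from the minimum at the reactant end of the path, by 0.8 kcal/mol, which counts as about the same. Between the two end minima it finds a reaction energy of 24.9 kcal/mol in electronic energy between the minima at the two ends of the path at B3LYP/def2-SVP//B3LYP-D3(BJ)/def2-SVP in the gas phase.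

Then comes the other functional with its own basis set, again as a single point. Here the calculation gives a 69.4 kcal/mol barrier in electronic energy above the minimum at the reactant end of the path at ωB97M-V/def2-TZVP//B3LYP-D3(BJ)/def2-SVP in the gas phase. The accompanying value for the whole step is a reaction energy of 23.9 kcal/mol in electronic energy between the minima at the two ends of the path at ωB97M-V/def2-TZVP//B3LYP-D3(BJ)/def2-SVP in the gas phase. As for the barrier, going from B3LYP-D3(BJ)/def2-SVP to ωB97M-V/def2-TZVP//B3LYP-D3(BJ)/def2-SVP, in electronic energy in the gas phase, raises the barrier, counted from the minimum at the reactant end of the path, by 5.3 kcal/mol.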